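Bonds to make and break, reading from `COC(=O)c1ccc([S@:5]([CH2:1][CH:4]=[CH2:8])=[O:3])cc1>>COC(=O)c1ccc([S:5][O:3][CH2:8][CH:4]=[CH2:1])cc1`: C8-O3 forms and C1-S5 breaks. That is one new bond and one lost bond, and three other bonds change order as drawn. C4-C1 rises to a double bond. C8-C4 drops to a single bond. S5-O3 drops to a single bond.

Left side, atom by atom. S5 has three neighbours: the aryl carbon, O3 and C1. O3 is double-bonded to S5 and has no other partner. C1 is a methylene carbon tied to S5 and C4, and C4 carries the terminal alkene, with C8 as its methylene end. So the three-carbon allyl chain hangs from sulfur by C1, and C8 is the free end.

Right side. S5 has two neighbours, the aryl carbon and O3. O3 now bridges S5 and C8. C8 is a methylene carbon tied to O3 and C4, and C1 has become the terminal methylene of the alkene. C4 is the middle carbon of the chain on both sides. So the chain is attached by its opposite end, and it is attached to oxygen. Nothing leaves the molecule: reactant and product are isomers. S5 is marked as a stereocentre in the reactant, and that mark is gone in the product.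

The six-membered aryl ring and the ester group para to sulfur change no bond on either side.

How does the chain get from one end to the other in one step? At the saddle point the reacting atoms form a ring of five atoms: S5, C1, C4, C8 and O3. All five bond changes lie along the edges of that ring.

No structure was relaxed in a solvent: each number there rests on single points at the gas-phase geometries and is set against the gas phase; energies are electronic, at B3LYP-D3(BJ)/def2-SVP, the barrier counted from the minimum at the reactant end of the path; 0.5 kcal/mol or less counts as about the same. For this transfer of the allyl chain from S5 to O3, the calculation finds a barrier of 10.9 kcal/mol in the gas phase. Acetonitrile raises the barrier by 2.6 kcal/mol in the conductor-like model and raises it by 1.8 kcal/mol in SMD. Toluene raises the barrier by 1.4 kcal/mol in the conductor-like model and raises it by 0.7 kcal/mol in SMD. Acetonitrile leaves the barrier 1.2 kcal/mol above where toluene leaves it, both in the conductor-like model. The charges are IAO charges. The labelled atoms are the sulfur S5, the oxygen O3 and the allyl carbons C1, C4 and C8, and at them C8-O3 forms, C1-S5 breaks, C4-C1 rises to a double bond, C8-C4 drops to a single bond and S5-O3 drops to a single bond. Signs aside, the labelled atoms bear 0.65 e less charge at the transition state than at the reactant end of the path. Take 100 steps computed alike whose labelled atoms bear over 0.10 e less charge, signs aside, at the transition state: acetonitrile in the conductor-like model lowers the barrier in 31 of them, leaves it about the same in 35 and raises it in 34; this step is among the 34 with the higher barrier; in SMD acetonitrile raises this step's barrier. B3LYP-D3(BJ)/def2-SVP puts this step's gas-phase barrier too low: on the same geometries ωB97M-V/def2-TZVP gives 23.2 kcal/mol.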